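The exam question: how high is the barrier on each of the four paths that join `C=C/C=C/C#N` and `CC(C)C=O`, and what goes along with that barrier?

All four paths share the same two partners and the same outline of change. The labelled diene is `N#C/[CH:9]=[CH:3]/[CH:1]=[CH2:8]`: the cyano group stands on C9, the chain runs on through C3 and C1, and C8 is the methylene end. The labelled aldehyde is `CC(C)[CH:2]=[O:7]`, with the isopropyl group on C2 and O7 as its oxygen. On every path C8 and C9, the two ends of the diene, each take a new bond to the aldehyde, and the reacting atoms form a ring of six atoms at the transition state. In the same step C1-C3 rises to a double bond, while C8-C1 drops to a single bond, C3-C9 drops to a single bond and C2-O7 drops to a single bond.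

The fork lies in which end of the diene meets which atom of the aldehyde. On the two meta paths C8-C2 forms and C9-O7 forms: the exo meta path gives `CC(C)[C@@H:2]1[CH2:8][CH:1]=[CH:3][C@@H:9](C#N)[O:7]1` and the endo meta path gives `CC(C)[C@H:2]1[CH2:8][CH:1]=[CH:3][C@@H:9](C#N)[O:7]1`, each with the cyano group on the ring carbon bonded to O7. On the two ortho paths C9-C2 forms and C8-O7 forms: the endo ortho path gives `CC(C)[C@@H:2]1[O:7][CH2:8][CH:1]=[CH:3][C@@H:9]1C#N` and the exo ortho path gives `CC(C)[C@H:2]1[O:7][CH2:8][CH:1]=[CH:3][C@@H:9]1C#N`, each with the cyano-bearing C9 bonded to C2. Within a pair the same bonds form, and the two paths go by the names exo and endo. Two things stand open. Which pairing of bonds comes with which barrier? Does the exo or endo name separate the paths within a pair?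

By bond order is meant the Wiberg bond order in the IAO basis, by charge the IAO charge, at B3LYP-D3(BJ)/def2-SVP. Follow the meta pair to its saddle points: the optimised structures have lengths of 1.97 Å for C8-C2 and 2.06 Å for C9-O7 at the transition state of the exo meta path and lengths of 1.96 Å for C8-C2 and 2.06 Å for C9-O7 at the transition state of the endo meta path. The ortho pair comes to lengths of 2.15 Å for C9-C2 and 1.89 Å for C8-O7 at the transition state of the endo ortho path and lengths of 2.19 Å for C9-C2 and 1.89 Å for C8-O7 at the transition state of the exo ortho path. How far has each new bond come? At the transition state of the endo ortho path, C8-O7 and C9-C2 are about equally far along. And where do the saddle points stand along the path? The transition state is central in all four paths.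

With the four structures in hand, the next question is the height of each barrier. What follows is electronic energy at ωB97M-V/def2-TZVP on geometries from B3LYP-D3(BJ)/def2-SVP in the gas phase wherever nothing else is named, with each barrier counted from the separated molecules. In rising order of the barrier in electronic energy above the separated molecules at ωB97M-V/def2-TZVP//B3LYP-D3(BJ)/def2-SVP in the gas phase: the endo ortho path, 26.2 kcal/mol, and the exo ortho path, 26.4 kcal/mol, about the same; the endo meta path, 28.7 kcal/mol; the exo meta path, 29.9 kcal/mol. For the ortho pair, the barrier in electronic energy above the separated molecules at ωB97M-V/def2-TZVP//B3LYP-D3(BJ)/def2-SVP in the gas phase of the endo ortho path and that of the exo ortho path lie 0.2 kcal/mol apart, which counts as about the same. The endo ortho path and the exo ortho path lie too close to name a winner. Across the two endo paths, the barrier in electronic energy above the separated molecules at ωB97M-V/def2-TZVP//B3LYP-D3(BJ)/def2-SVP in the gas phase of the endo meta path lies 2.5 kcal/mol above that of the endo ortho path. Between them the four paths cover a range of 3.7 kcal/mol between the lowest and the highest value of the barrier in electronic energy above the separated molecules at ωB97M-V/def2-TZVP//B3LYP-D3(BJ)/def2-SVP in the gas phase in the series.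

Now the reaction energies. In rising order of the reaction energy in electronic energy between the separate, relaxed molecules of the two sides at ωB97M-V/def2-TZVP//B3LYP-D3(BJ)/def2-SVP in the gas phase: the endo ortho path, -24.5 kcal/mol, and the exo ortho path, -24.5 kcal/mol, about the same; the exo meta path, -23.4 kcal/mol; the endo meta path, -21.8 kcal/mol. Does the reaction energy go along with the barrier here? Among the four paths, in four of the five pairs that differ in both, the lower barrier in electronic energy above the separated molecules at ωB97M-V/def2-TZVP//B3LYP-D3(BJ)/def2-SVP in the gas phase goes with the lower reaction energy between the separate, relaxed molecules of the two sides, in the other one with the higher. Now the charges at the transition state, beginning with C2, the aldehyde carbon that takes a new carbon-carbon bond on every path. The meta pair carries a charge of 0.16 e on C2 at the transition state of the exo meta path and a charge of 0.17 e on C2 at the transition state of the endo meta path. The ortho pair carries a charge of 0.19 e on C2 at the transition state of the endo ortho path and a charge of 0.20 e on C2 at the transition state of the exo ortho path. Does the charge on C2 go along with the barrier? Among the four paths, in every pair that differs in both, the lower barrier in electronic energy above the separated molecules at ωB97M-V/def2-TZVP//B3LYP-D3(BJ)/def2-SVP in the gas phase goes with the more positive charge on C2 at the transition state; in two further pairs the barrier differs though that charge does not. Next comes O7, the oxygen atom that takes the other new bond. In rising order of the charge on O7 at the transition state: the endo meta path, -0.45 e, and the exo meta path, -0.45 e, about the same; the endo ortho path, -0.41 e, and the exo ortho path, -0.39 e, about the same. Does the charge on O7 go along with the barrier? Among the four paths, in every pair that differs in both, the lower barrier in electronic energy above the separated molecules at ωB97M-V/def2-TZVP//B3LYP-D3(BJ)/def2-SVP in the gas phase goes with the less negative charge on O7 at the transition state; in one further pair the barrier differs though that charge does not.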